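The ring of atoms in which the bonds change belongs to the saddle point of the step `[H]/N=[CH:5]/[CH:4]=[CH:9]/N>>N=[C:5]=[CH:4][CH2:9]N`, and it has four members: C5, H5, C9 and C4. Sorted by what happens to the bonds, this step stands with steps that start from one molecule, from a public data set, recomputed at one level, in which likewise a carbon-hydrogen bond forms, a carbon-hydrogen bond breaks, a carbon-carbon single bond becomes a double bond and a carbon-carbon double bond becomes a single bond. Membership goes by the changing bonds and by which of them share an atom, not by what else the molecule bears; the largest member has 8 non-hydrogen atoms. The reactant is an open chain of three carbon atoms with a nitrogen atom at each end. C5 carries a double bond to an imine nitrogen that bears one hydrogen, and H5 is the sole hydrogen on C5. A single bond joins C5 to C4, which bears one hydrogen of its own. A double bond joins C4 to C9, and C9 bears one hydrogen and an amino group. One end of the chain is an imine, the other an enamine. C5 and C9 are both bonded to C4 and have no bond to each other. In the step, C5-H5 breaks and C9-H5 forms. C5-C4 rises to a double bond, and C9-C4 drops to a single bond. The product is a ketenimine: C5 bears no hydrogen and has double bonds to the imine nitrogen and to C4, while C9 is a methylene carbon that bears the former H5 and the amino group. One level throughout, B3LYP-D3(BJ)/def2-SVP, gas phase, geometries and harmonic frequencies included; in this class one molecule passes through the saddle point; each barrier is taken from the minimum at the reactant end of the path. Zero-point energy is what a molecule's vibrations keep at absolute zero; a barrier takes in its change from starting point to saddle point. This step has an electronic barrier of 68.5 kcal/mol; with zero-point energy it stands at 64.4 kcal/mol: a correction of -4.1 kcal/mol. 194 steps counted for the class: a median correction of -4.1 kcal/mol, four in five between -4.6 kcal/mol and -3.4 kcal/mol; this step's correction lies inside that range. An estimate for a further step of the class: its electronic barrier with 4.1 kcal/mol taken off, give or take 0.7 kcal/mol; at least four counted steps in five bear that out. Checked on this step itself: 64.4 kcal/mol from the rule, 64.4 kcal/mol from the calculation, a distance of 0.0 kcal/mol, inside the margin.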